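Bonds to break in `CCC[C@H:8]1[CH2:9][C:4](=O)[O:7]1>>CCC[CH:8]=[CH2:9].O=[C:4]=[O:7]`: C9-C4 and C8-O7, and no new bond has to be made between atoms that start apart. C9-C8 and O7-C4 remain, and each rises to a double bond.

The step drawn here, read from left to right, is a loss of carbon dioxide from a beta-lactone ([2+2] cycloreversion to an alkene).

Notes on the left side. The reactant has one four-membered ring, its atoms in the sequence C8, C9, C4, O7, with O7 bonded back to C8. All four ring bonds change, and no bond outside the ring does. Every ring atom has one bond of each sort: one that breaks and one that rises to a double bond. The two breaking bonds share no atom, and neither do the other two.

What sits on each reacting atom. C8 is the stereocentre as drawn: it bears one hydrogen and the propyl chain, and its ring neighbours are O7 and C9. C9 is a plain methylene between C8 and C4, with no substituent. C4 is the carbonyl carbon; its double bond goes to an oxygen outside the ring, an atom with no label, and its ring neighbours are C9 and O7. O7 is the ring oxygen, bonded to C4 and C8 and bearing no hydrogen. The hydrogen on C8 and the two on C9 stay on those carbons on both sides of the arrow.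

New on the right: the ring is gone and there are two separate molecules. One is a terminal alkene of five carbons, with a new double bond between C8, which keeps its propyl chain and is no longer a stereocentre, and the methylene end C9. The other is carbon dioxide, where C4 now bears two doubly bonded oxygens, O7 and the unlabelled one.

B3LYP-D3(BJ)/def2-SVP for energies, geometries and harmonic frequencies alike, an ideal gas at 298.15 K and 1 atm; in this class one molecule passes through the saddle point, and barriers count from the reactant at its lowest located minimum. A Gibbs free energy of activation adds to the electronic barrier the changes in zero-point energy, thermal enthalpy and, times minus the temperature, entropy. This reaction's barrier: 36.0 kcal/mol in electronic energy, 32.6 kcal/mol in free energy; the correction is -3.4 kcal/mol. The entropy term alone comes to -1.0 kcal/mol: a single molecule keeps its translation and nearly all its rotation on the way to the saddle point. In the 170 reactions counted for this class the median correction is -2.9 kcal/mol, four in five from -3.4 kcal/mol to -2.3 kcal/mol; here it lies at the lower end of that range. For a further reaction of the class: its electronic barrier less 2.9 kcal/mol, margin 0.6 kcal/mol: enough in at least four of five counted reactions. 36.0 kcal/mol less 2.9 kcal/mol leaves 33.1 kcal/mol; computed: 32.6 kcal/mol; the gap, 0.5 kcal/mol, lies inside the margin.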